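Before planning anything around this reaction, I look at the frontier orbital energies of the two molecules, and the reaction as drawn comes with them: `O=[C:8]=[C:6](F)F.CCC[C:7]#[C:5]C(F)(F)F>>CCC[C:7]1=[C:5](C(F)(F)F)[C:6](F)(F)[C:8]1=O`. The step drawn here, read from left to right, is a [2+2] cycloaddition of a ketene with an alkyne to a cyclobutenone. Partner A is `O=[C:8]=[C:6](F)F`, which bears C6 and C8, and partner B is `CCC[C:7]#[C:5]C(F)(F)F`, which bears C5 and C7. Partner A brings the HOMO of partner A at -6.6 eV at B3LYP-D3(BJ)/def2-SVP and the LUMO of partner A at -2.8 eV at B3LYP-D3(BJ)/def2-SVP. Partner B brings the HOMO of partner B at -8.1 eV at B3LYP-D3(BJ)/def2-SVP and the LUMO of partner B at 0.0 eV at B3LYP-D3(BJ)/def2-SVP. Which filled orbital talks to which empty one? Pairing them both ways, the gap from the HOMO of partner B to the LUMO of partner A at B3LYP-D3(BJ)/def2-SVP, 5.3 eV, is smaller than the gap from the HOMO of partner A to the LUMO of partner B at B3LYP-D3(BJ)/def2-SVP, 6.6 eV.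

Now the drawing itself. In partner A, C8 carries the oxygen and C6 carries two fluorines, with a double bond between the two carbons. Partner B has a triple bond between C7, which carries a propyl chain, and C5, which carries a trifluoromethyl group. Two bonds form, C6-C5 and C8-C7. C6-C8 drops to a single bond. The triple bond between C7 and C5 ends as the double bond of the product. The product is a ring of four carbons, and the carbon-oxygen double bond stays as drawn on both sides.

Three things I want to know from that. Do the two new bonds come on evenly, or does one get there sooner? Is there a stopping point on the way, some intermediate I have to worry about? And where on the road between starting materials and ring does the top of the climb sit?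

The optimised saddle point has C6-C5 at 2.70 Å and C8-C7 at 1.95 Å at the transition state. The ring at the end of the path carries C6-C5 at 1.52 Å at the product end of the path and C8-C7 at 1.51 Å. The bond orders are of Wiberg's kind, in the IAO basis and the charges are IAO charges, at B3LYP-D3(BJ)/def2-SVP. On that count, C8-C7 has made 35% of its change in bond order at the transition state, while C6-C5 has made 10% of its change in bond order. Along the path C6-C5 lags behind C8-C7. The old multiple bonds at this point show a bond order of 1.44 for C6-C8 at the transition state and a bond order of 2.37 for C7-C5. As for stopping points, the path has a single stage. And the top of the climb? The transition state is early.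

Back to the orbitals: do electrons really travel from partner B to partner A at the top? Partner B has given up 0.17 e of charge at the transition state, and partner A has taken up 0.17 e of charge at the transition state.

How high is the climb? The setting, unless another is named: electronic energy, ωB97X-D/def2-SVP//B3LYP-D3(BJ)/def2-SVP, the gas phase, with a barrier measured from the separated molecules. For this step the calculation gives a barrier of 9.4 kcal/mol at ωB97X-D/def2-SVP//B3LYP-D3(BJ)/def2-SVP in the gas phase, in electronic energy, above the separated molecules. What does it take to bend each partner into shape, and what comes back once they touch? The 15.0 kcal/mol of electronic energy to distort partner A, the 3.6 kcal/mol of electronic energy to distort partner B and the electronic interaction energy of -12.8 kcal/mol between them add up to the barrier of 5.8 kcal/mol in electronic energy above the separated molecules at B3LYP-D3(BJ)/def2-SVP in the gas phase.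

And where does the step end? The calculation closes it with a -80.6 kcal/mol reaction energy at ωB97X-D/def2-SVP//B3LYP-D3(BJ)/def2-SVP in the gas phase, in electronic energy, between the separate, relaxed molecules of the two sides.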